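`N#Cc1cccc([C@H:3]2[CH2:9][C@@H:10]3[CH:6]=[CH:8][C@H:5]2[CH:1]=[CH:4]3)c1>>N#Cc1cccc([CH:3]=[CH2:9])c1.[cH:10]1[cH:6][cH:8][cH:5][cH:1][cH:4]1`

`O=C(C(F)(F)F)[C@@H:3]1[CH2:9][C@@H:10]2[CH:6]=[CH:8][C@H:5]1[CH:1]=[CH:4]2>>O=C(C(F)(F)F)[CH:3]=[CH2:9].[cH:10]1[cH:6][cH:8][cH:5][cH:1][cH:4]1`

Each of the two reactions drawn here, read from left to right, is a retro-Diels-Alder loss of an alkene from a bicyclooctadiene to an arene.

One group on C3 is the single change: the 3-cyanophenyl member carries a benzene ring there, with a cyano group at the ring's meta position, and the trifluoroacetyl member carries a carbonyl carbon that bears a trifluoromethyl group. The rest of the skeleton is the same in both, labels included.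

Each reactant is a bicyclooctadiene with bridgeheads C5 and C10, joined by three two-carbon bridges. One bridge is saturated: C3, which holds the group and one hydrogen, is bonded to C5, and the methylene carbon C9 is bonded to C10. The other two bridges are the drawn double bonds C6-C8 and C1-C4.

Two bonds break in each reaction: C10-C9 and C5-C3. No new bond joins two atoms that were unconnected; C3-C9 is already there and rises to a double bond. The six atoms C10, C6, C8, C5, C1 and C4 already form a ring in the reactant, and this ring leaves as benzene.

The changed group sits directly on a reacting atom: C3 has its bond to C5 broken and ends as an alkene carbon. Benzene is one product of both reactions. The other is the alkene C3-C9 with the group still attached: `C=Cc1cccc(C#N)c1` from the 3-cyanophenyl member, `C=CC(=O)C(F)(F)F` from the trifluoroacetyl member.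

The numbers compared are electronic energies in the gas phase; for either member a barrier is the height above the reactant at its lowest located minimum; no structure is optimised anew for either level: the geometries are those of B3LYP-D3(BJ)/def2-SVP; no lower barrier is named where the two lie within 1.0 kcal/mol.

At M06-2X/def2-TZVP the barrier is 27.9 kcal/mol for the 3-cyanophenyl member and 23.4 kcal/mol for the trifluoroacetyl member; the gap is 4.5 kcal/mol, and the lower barrier is the trifluoroacetyl member's.

At ωB97M-V/def2-TZVP one finds a barrier of 31.7 kcal/mol for the 3-cyanophenyl member and of 26.8 kcal/mol for the trifluoroacetyl member: the two lie 4.9 kcal/mol apart, and the trifluoroacetyl member has the lower barrier.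

With the change of level the 3-cyanophenyl member's barrier moves by +3.8 kcal/mol and the trifluoroacetyl member's by +3.4 kcal/mol; taken as the trifluoroacetyl member's barrier less the 3-cyanophenyl member's, the gap is -4.5 kcal/mol at M06-2X/def2-TZVP and -4.9 kcal/mol at ωB97M-V/def2-TZVP, a move of 0.4 kcal/mol.

With 101 pairs of 106 reactions of this class counted, a single barrier moves by a median of 3.2 kcal/mol, the gap of a pair by a median of 0.1 kcal/mol, signs left aside; eight of ten gaps stay within 0.3 kcal/mol; counted over the 44 pairs whose gap is called at M06-2X/def2-TZVP: the same order at ωB97M-V/def2-TZVP in 41, the other order in none, too close to call in 3; this pair is one of those counted.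

As for a further pair of this class, the gap at M06-2X/def2-TZVP stands for the gap at ωB97M-V/def2-TZVP, give or take 0.3 kcal/mol in eight cases of ten; the barriers themselves move at least twice as far: 3.2 kcal/mol in the median against 0.1 kcal/mol; these numbers are on the change of level alone, not on how true either level is.

This pair's own move of the gap, 0.4 kcal/mol, lies beyond the 0.3 kcal/mol that covers eight cases of ten; the pair's order holds: the trifluoroacetyl member has the lower barrier at M06-2X/def2-TZVP and at ωB97M-V/def2-TZVP.

How often such an estimate holds was counted on some computed cases of the class; for further cases it may hold less often.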